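Which bonds change in the step `CC(C)(c1ccc(Br)cc1)[C:5]#[CH:6].C[S:8][OH:1]>>CC(C)(c1ccc(Br)cc1)[C:5](=[CH2:6])[S@:8](C)=[O:1]`, and what stands at the reacting atoms on each side? C6-H1 and C5-S8 have to be made, and O1-H1 has to be broken. As drawn, from left to right, this step is a syn addition of a sulfenic acid to an alkyne over five centres, giving the vinyl sulfoxide.

The left side holds two molecules. The first, `[CH:6]#[C:5]C(C)(C)c1ccc(Br)cc1`, is a terminal alkyne, and C6 is its end carbon, with one hydrogen of its own. C5 is the internal alkyne carbon, and it carries the tertiary alkyl group with the para-bromophenyl ring on it. The second molecule, `C[S:8][OH:1]`, is the sulfenic acid, with a methyl group on S8 and H1 on O1.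

The right side holds one molecule, `[CH2:6]=[C:5]([S@:8](C)=[O:1])C(C)(C)c1ccc(Br)cc1`. The former H1 now stands on C6, which has become a methylene end with two hydrogens. S8 is bonded to C5, the internal carbon, and C6 has no bond to sulfur. C6-C5 is drawn as a triple bond in the alkyne and as a double bond in the product. The sulfur-oxygen bond is drawn single in the acid and double in the product, where O1 carries no hydrogen. Both alkyne carbons are two-coordinate on the left and three-coordinate on the right, and S8 is two-coordinate on the left and three-coordinate on the right. In the product, S8 is drawn as a stereocentre with one defined configuration.

Throughout this class two molecules become one; both reaction energies are taken between the separate, relaxed molecules of the two sides, the reactant side's energy being taken off the product side's; the geometries, the harmonic frequencies and the energies all come from one level, B3LYP-D3(BJ)/def2-SVP in the gas phase. A correction of +3.2 kcal/mol leads from this step's reaction energy of -27.1 kcal/mol in electronic energy to -23.9 kcal/mol with zero-point energy. The correction is a change in zero-point energy, the energy that every vibration keeps even at absolute zero: one molecule made from two has more vibrations than the two had together. Over 22,029 computed steps of every class in which two molecules become one (up to 28 non-hydrogen atoms), the median correction is +4.5 kcal/mol, four in five from +3.4 kcal/mol to +5.6 kcal/mol; without a class to go by, the estimate is the electronic reaction energy plus 4.5 kcal/mol, give or take 1.1 kcal/mol. That margin comes from the classes counted, most of them cycloadditions, and holds less often outside them. Counting this class alone, 289 steps give a median correction of +2.9 kcal/mol, four in five between +2.7 kcal/mol and +3.1 kcal/mol; the step told here stands over that range. With the class known, add 2.9 kcal/mol to a further step's electronic reaction energy to get the one with zero-point energy, with a margin of 0.2 kcal/mol, that range's farthest reach from its median; the two margins come from how far the corrections scatter; the error of the level itself is in neither. For this step the coarser estimate is -22.6 kcal/mol, the computed value -23.9 kcal/mol: 1.3 kcal/mol away, outside the coarser rule's margin of 1.1 kcal/mol. With the class known, -27.1 kcal/mol plus 2.9 kcal/mol comes to -24.2 kcal/mol, which leaves 0.3 kcal/mol to the computed -23.9 kcal/mol, outside the class's margin of 0.2 kcal/mol; here the class's rule comes nearer.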